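`Clc1ccc([C:4](/[CH:9]=[CH:1]\[CH:2]=[CH2:5])=[O:7])cc1`

On the carbonyl carbon C4 of the reactant sits a para-chlorophenyl group, flanked by the carbonyl oxygen O7 and the chain carbon C9, while the other end of the chain is the methylene carbon C5: `Clc1ccc([C:4](/[CH:9]=[CH:1]\[CH:2]=[CH2:5])=[O:7])cc1>>Clc1ccc([C:4]2=[CH:9][CH:1]=[CH:2][CH2:5][O:7]2)cc1`. The step drawn here, read from left to right, is a 6 pi electrocyclic ring closure. The reactant is an open-chain aryl ketone whose carbonyl group is conjugated with a diene running through C9, C1, C2 and C5, and the double bond between C9 and C1 is drawn cis, with C4 and C2 on the same side. The product is a six-membered ring holding one oxygen atom and two carbon-carbon double bonds, and it carries the chlorophenyl group on a ring carbon. C5-O7 is the new bond, a single bond that joins the chain end to the carbonyl oxygen. C4-O7 drops to a single bond, which leaves O7 bonded to two carbons, C4 and C5. C9-C4 rises to a double bond, and C1-C9 drops to a single bond. C2-C1 rises to a double bond, and C5-C2 drops to a single bond. Among the chain carbons, C9, C1 and C2 each bear one hydrogen atom, and C5 bears two. The energies are electronic, in the gas phase; both levels are run on one set of geometries, from B3LYP-D3(BJ)/def2-SVP; reaction energies are differences between the reactant and the product, each at its lowest located minimum. At B3LYP-D3(BJ)/def2-SVP this step's reaction energy is -0.8 kcal/mol; at B3LYP-D3(BJ)/def2-TZVP it is 1.2 kcal/mol: the reaction energy shifts by +2.0 kcal/mol; so the reaction energy changes sign with the level. Over 178 counted steps of this class, the same change of level shifts the reaction energy by +2.9 kcal/mol in the median, by +2.0 kcal/mol to +3.5 kcal/mol in eight of ten; this step, one of those counted, lies at the lower end of that span. On a further step of the class, the class's rule gives that step's reaction energy at B3LYP-D3(BJ)/def2-TZVP as the one at B3LYP-D3(BJ)/def2-SVP plus 2.9 kcal/mol, give or take 0.9 kcal/mol, that span's farthest reach from its median; what the margin covers is the shift's spread among the counted steps, not the error of either level. Worked on this step, -0.8 kcal/mol plus 2.9 kcal/mol makes 2.1 kcal/mol, where B3LYP-D3(BJ)/def2-TZVP gives 1.2 kcal/mol, a gap of 0.9 kcal/mol, inside the margin. For steps of this kind the more reliable ωB97M-V/def2-TZVP puts the reaction energy about 5 kcal/mol lower than B3LYP-D3(BJ)/def2-TZVP does, which would make it about -4 kcal/mol for this step. In electronic energy the step is therefore downhill, not uphill.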